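Which bonds have to be made and broken when `COC(=O)[C:4]1=[C:1](C(=O)C(F)(F)F)[C@@H:9]2O[C@H:7]1[CH:6]=[CH:2]2>>COC(=O)[C:4]#[C:1]C(=O)C(F)(F)F.o1[cH:9][cH:2][cH:6][cH:7]1` runs from left to right?

The step drawn here, read from left to right, is a retro-Diels-Alder loss of an alkyne from a 7-oxanorbornadiene to a furan.

Two bonds break, C9-C1 and C7-C4, and every other change lies in the order of bonds between atoms that are already joined. Between atoms that start apart, nothing has to be made.

Now the reactant, read from its structure. It is bicyclic: a six-membered carbon ring runs C9, C1, C4, C7, C6, C2 and back to C9, and a single oxygen atom bridges C9 and C7. That oxygen stays bonded to both of these carbons in the product as well. The six-membered ring holds two carbon-carbon double bonds, C4-C1 and C2-C6. C9 and C7 are the bridgehead atoms, and each bears one hydrogen; C9 is joined to C1 and C2, and C7 is joined to C4 and C6. C1 carries the trifluoroacetyl group, attached through its ketone carbon, and C4 carries the methyl ester group, attached through its carbonyl carbon. Neither C1 nor C4 bears a hydrogen, while C2 and C6 bear one hydrogen each and no substituent.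

Two molecules come out. The five-membered ring of the oxygen, C9, C2, C6 and C7 is the furan `[cH:6]1[cH:2][cH:9]o[cH:7]1`, in which C9-C2 and C6-C7 each rise to a double bond and C2-C6 drops to a single bond. The other molecule is the alkyne `COC(=O)[C:4]#[C:1]C(=O)C(F)(F)F`: C4-C1 is now a triple bond, with the methyl ester group on C4 and the trifluoroacetyl group on C1.

On geometries from B3LYP-D3(BJ)/def2-SVP throughout: electronic energies in the gas phase, with barriers from the reactant at its lowest located minimum.

This step's barrier is 32.5 kcal/mol at M06-2X/def2-TZVP and 36.8 kcal/mol at ωB97M-V/def2-TZVP: it moves by +4.3 kcal/mol.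

For that change the class's median is +3.8 kcal/mol over 153 steps computed alike; eight of ten lie between +3.4 kcal/mol and +4.3 kcal/mol; this step lies at the upper edge of that span.

Add the class's median to a barrier at M06-2X/def2-TZVP: in eight of ten or more of these steps the sum lay within 0.5 kcal/mol of the barrier at ωB97M-V/def2-TZVP; on a next step of the class allow for as much.

Tried on this step: 36.3 kcal/mol expected, 36.8 kcal/mol found at ωB97M-V/def2-TZVP: off by 0.5 kcal/mol, inside the allowance.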